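How high is the barrier of the step `O=[C:4]1[CH2:3][C@@:5](c2ccc(F)cc2)(C(F)(F)F)[O:8]1>>O=[C:4]=[CH2:3].Fc1ccc([C:5](C(F)(F)F)=[O:8])cc1`, and which number does "the barrier" stand for?

The ring of the reactant has four members. C5 carries a para-fluorophenyl ring and a trifluoromethyl group, and it is bonded to C3 and O8. C4 is the carbonyl carbon, bonded to O8 and to the methylene carbon C3. The bonds C3-C5 and O8-C4 break, while C3-C4 rises to a double bond and C5-O8 rises to a double bond. C3 and C4 end up in ketene, and C5 and O8 end up in the trifluoromethyl ketone.

As drawn, from left to right, this step is a [2+2] cycloreversion of a beta-lactone to a ketene and a carbonyl compound.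

The forecaster reasoned that C3-C5 would stretch first. Partial negative charge on C3 should find support in the adjacent carbonyl. It reasoned that the para-fluorophenyl ring would support partial positive charge on C5 and that the trifluoromethyl group would work against it. It thought the aryl group would outweigh the trifluoromethyl group. The forecaster judged ketene a high-energy product and the trifluoromethyl ketone a somewhat weak carbonyl. The forecaster expected the two products to lie above the reactant.

What follows is electronic energy at ωB97M-V/def2-TZVP on geometries from B3LYP-D3(BJ)/def2-SVP in the gas phase wherever nothing else is named, with each barrier counted from the reactant at its lowest located minimum.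

The calculation gives a 58.9 kcal/mol barrier in electronic energy above the reactant at its lowest located minimum at ωB97M-V/def2-TZVP//B3LYP-D3(BJ)/def2-SVP in the gas phase.

The blind forecast of 40.0 kcal/mol for the barrier in electronic energy above the reactant at its lowest located minimum at ωB97M-V/def2-TZVP//B3LYP-D3(BJ)/def2-SVP in the gas phase lies 18.9 kcal/mol under the calculated value.

Now the kind of energy. Zero-point energy is the vibrational energy that a molecule keeps in its lowest vibrational state. Including it brings a 56.2 kcal/mol barrier in electronic energy with zero-point energy above the reactant at its lowest located minimum at ωB97M-V/def2-TZVP//B3LYP-D3(BJ)/def2-SVP in the gas phase. Enthalpy comes next, with a 56.6 kcal/mol barrier in enthalpy above the reactant at its lowest located minimum at ωB97M-V/def2-TZVP//B3LYP-D3(BJ)/def2-SVP in the gas phase. The step then shows a 55.9 kcal/mol barrier in free energy (harmonic, 1 atm) above the reactant at its lowest located minimum at ωB97M-V/def2-TZVP//B3LYP-D3(BJ)/def2-SVP in the gas phase. Treating the low modes differently gives a 55.7 kcal/mol barrier in free energy (low modes after Grimme, 1 atm) above the reactant at its lowest located minimum at ωB97M-V/def2-TZVP//B3LYP-D3(BJ)/def2-SVP in the gas phase. The other standard state brings a 55.9 kcal/mol barrier in free energy (harmonic, 1 M) above the reactant at its lowest located minimum at ωB97M-V/def2-TZVP//B3LYP-D3(BJ)/def2-SVP in the gas phase. With the low modes treated as before, the same standard state shows a 55.7 kcal/mol barrier in free energy (low modes after Grimme, 1 M) above the reactant at its lowest located minimum at ωB97M-V/def2-TZVP//B3LYP-D3(BJ)/def2-SVP in the gas phase.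

From where is the barrier counted? The minimum at the reactant end of the path is a starting point of its own. That zero yields a 58.9 kcal/mol barrier in electronic energy above the minimum at the reactant end of the path at ωB97M-V/def2-TZVP//B3LYP-D3(BJ)/def2-SVP in the gas phase.

Where does the step lead?

The path ends at a 27.4 kcal/mol reaction energy in electronic energy between the minima at the two ends of the path at ωB97M-V/def2-TZVP//B3LYP-D3(BJ)/def2-SVP in the gas phase.

Its geometries also show a 24.2 kcal/mol reaction energy in electronic energy between the minima at the two ends of the path at B3LYP-D3(BJ)/def2-SVP in the gas phase.

The separated products show a 31.3 kcal/mol reaction energy in electronic energy between the separate, relaxed molecules of the two sides at ωB97M-V/def2-TZVP//B3LYP-D3(BJ)/def2-SVP in the gas phase.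

The blind forecast of 8.0 kcal/mol for the reaction energy in electronic energy between the separate, relaxed molecules of the two sides at ωB97M-V/def2-TZVP//B3LYP-D3(BJ)/def2-SVP in the gas phase lies 23.3 kcal/mol under the calculated value.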